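The structures as drawn, `C/[N:6]=[CH:7]/[CH-:1][N+:8]#[C:3]c1ccco1>>C[n:6]1[cH:7][cH:1][n:8][c:3]1-c1ccco1`, put a methyl group on N6 and a furan ring on C3, the two atoms that have to meet. The step drawn here, read from left to right, is a ring closure of a C-imidoyl nitrile ylide to an imidazole. C1, the carbon with the formal negative charge, is bonded to C7 and to N8, and N8 carries the formal positive charge. The chain runs from N6 through C7, C1 and N8 to C3. The imidazole ring of the product has five atoms. The methyl group and the furan ring stay outside that ring, on N6 and on C3 in both structures.

One bond forms, C3-N6, and none breaks. In the drawn product C1-C7 gains double-bond character and C7-N6 drops to a single bond, while C3-N8 goes from a triple bond to a double bond. How close are the two chain ends at the transition state? How far has the bonding along the chain moved by then? Has electron density passed from N6 to C3?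

The optimised transition state, with a single imaginary frequency of 84i cm-1, has C3-N6 at 2.57 Å at the transition state. The new bond ends with C3-N6 at 1.38 Å at the product end of the path. The charges are IAO charges and the bond orders are of Wiberg's kind, in the IAO basis, at B3LYP-D3(BJ)/def2-SVP. The forming bond has a C3-N6 bond order of 0.18 at the transition state, and C3-N6 stands at 9% of its change in bond order. Along the chain, the same structure has a C1-C7 bond order of 1.16, a C3-N8 bond order of 1.90 and a C7-N6 bond order of 1.76. The saddle point is early. For the nitrogen end of the new bond, the calculation assigns -0.29 e on N6 at the reactant end of the path and -0.28 e on N6 at the transition state. For the carbon end, it assigns -0.01 e on C3 at the reactant end of the path and 0.04 e on C3 at the transition state.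

How high is the climb to this structure, and where does the step end? Energies are given in enthalpy at ωB97M-V/def2-TZVP//B3LYP-D3(BJ)/def2-SVP in the gas phase and a barrier is counted from the minimum at the reactant end of the path, unless something else is named. The calculation gives a 0.5 kcal/mol barrier above the minimum at the reactant end of the path, in enthalpy at ωB97M-V/def2-TZVP//B3LYP-D3(BJ)/def2-SVP in the gas phase. The step closes with a reaction energy of -63.7 kcal/mol between the minima at the two ends of the path, in enthalpy at ωB97M-V/def2-TZVP//B3LYP-D3(BJ)/def2-SVP in the gas phase.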